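I start at the reactant end of the path, with the structures as drawn. The step is `CS[C:6](=[S:3])[O:1][C:7](C)(CC(=O)C(F)(F)F)[CH3:2]>>CS[C:6]([SH:3])=[O:1].C[C:7](CC(=O)C(F)(F)F)=[CH2:2]`. As drawn, from left to right, this step is a Chugaev elimination.

I read the reactant atom by atom. C6 carries a methylthio group, a double bond to S3 and a single bond to O1. O1 is joined to C7. C7 bears two methyl groups and a methylene group. One of those methyl carbons is C2, and it holds H2. The methylene group is joined to the carbonyl carbon of a trifluoromethyl ketone.

Now the two products. One is `CS[C:6](=[O:1])[SH:3]`, with the former H2 on S3. The other is `[CH2:2]=[C:7](C)CC(=O)C(F)(F)F`, the alkene with C7 doubly bonded to C2. I count hydrogens to be sure: C2 holds three in the reactant and two in the alkene, and S3 holds none in the reactant and one in the product. The methylthio group and the trifluoromethyl ketone look the same on both sides.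

So I fix the changes by label. H2-S3 forms. H2-C2 breaks. C7-O1 breaks. C2-C7 rises to a double bond. O1-C6 rises to a double bond. C6-S3 drops to a single bond. The reacting atoms S3, C6, O1, C7, C2 and H2 form a ring of six atoms at the transition state.

I need my conventions fixed now. Unless something else is named, barriers are counted from the minimum at the reactant end of the path and given in electronic energy, in the gas phase, at B3LYP-D3(BJ)/def2-SVP. Also, by bond order is meant the Wiberg bond order in the IAO basis, by charge the IAO charge.

I follow the path now, and I keep my eye on C7-O1, H2-C2 and H2-S3. At 4% of the stretch of the path in which the bonds change, the electronic energy at B3LYP-D3(BJ)/def2-SVP in the gas phase is 14.6 kcal/mol above the minimum at the reactant end of the path, with H2-S3 at 2.30 Å (bond order 0.04), H2-C2 at 1.10 Å (0.90), C7-O1 at 1.58 Å (0.78).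

How high does the path climb? The calculation gives a 28.3 kcal/mol barrier in electronic energy above the minimum at the reactant end of the path at B3LYP-D3(BJ)/def2-SVP in the gas phase. Right beside it stands a 35.7 kcal/mol barrier in electronic energy above the minimum at the reactant end of the path at ωB97M-V/def2-TZVP//B3LYP-D3(BJ)/def2-SVP in the gas phase.

Where on the stretch does the transition state lie? 60% of the stretch of the path in which the bonds change lies before the transition state.

How far have the three bonds come at that point? At the transition state the three forming and breaking bonds stand, on average, at 44% of their change in bond order; under 40% counts as early and over 60% as late, so it is central; the per cent of the stretch measures something else, the place on the way.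

Do C7-O1, H2-C2 and H2-S3 change together or one after the other? Along the path C7-O1 changes before H2-S3, and along the path H2-C2 lags behind C7-O1. Along the path H2-C2 and H2-S3 change together.

Where on the stretch does each of the three pass the midpoint of its change? C7-O1 reaches half of its change at 42% of the stretch of the path in which the bonds change. H2-C2 reaches half of its change at 70% of that stretch. H2-S3 reaches half of its change at 72% of that stretch.

I commit to one description of the whole profile. The path runs in one stage.

I go on along the path and look again at H2, between S3 and C2, and at O1 on C7. At 75% of the stretch of the path in which the bonds change, the electronic energy at B3LYP-D3(BJ)/def2-SVP in the gas phase is 24.5 kcal/mol above the minimum at the reactant end of the path, with H2-S3 at 1.58 Å (bond order 0.62), H2-C2 at 1.51 Å (0.30), C7-O1 at 2.29 Å (0.07).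

From the point at 75% of that stretch the energy has 19.6 kcal/mol yet to fall to the minimum at the product end of the path. The calculation finds a 4.9 kcal/mol reaction energy in electronic energy between the minima at the two ends of the path at B3LYP-D3(BJ)/def2-SVP in the gas phase.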